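In `Clc1ccccc1/[CH:3]=[CH:2]/[CH2:9][SiH3:5]>>Clc1ccccc1[C@@H:3]([SiH3:5])[CH:2]=[CH2:9]` a chlorophenyl ring sits on C3, with its chlorine on the ring carbon next to the one bonded to C3, and a silyl group sits on C9. The step drawn here, read from left to right, is a 1,3-silyl shift of an allylsilane. Reactant and product are isomers, with the same atoms on both sides.

The reactant `[SiH3:5][CH2:9]/[CH:2]=[CH:3]/c1ccccc1Cl` is built on a chain of three carbons, C3, C2 and C9, with a double bond between C3 and C2. C3 is the benzylic carbon of the chain and bears one hydrogen besides the chlorophenyl ring. C2 bears one hydrogen and stands between the two ends of the chain. C9 is a methylene carbon, bonded to C2 and to the silicon atom Si5, and Si5 bears three hydrogens. As drawn, the chlorophenyl ring and C9 lie on opposite sides of the double bond, and the reactant has no stereocentre.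

Four bonds change between these labelled atoms. Si5-C9 breaks and Si5-C3 forms, and the silyl group passes from one end of the chain to the other. C2-C3 drops to a single bond, and C9-C2 rises to a double bond. The three hydrogens on Si5 stay in place, and neither the bonds of the ring nor the carbon-chlorine bond are among those that change.

The product `[CH2:9]=[CH:2][C@H:3]([SiH3:5])c1ccccc1Cl` has a new terminal vinyl group, made up of C2 and C9, with C9 as its methylene end. C3 now bears the silyl group, the vinyl group, the chlorophenyl ring and one hydrogen. With these four different groups C3 is a stereocentre, and the product is drawn as a single enantiomer.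

Barriers from the reactant at its lowest located minimum, in electronic energy, in the gas phase, on geometries optimised at B3LYP-D3(BJ)/def2-SVP. This step's barrier is 47.4 kcal/mol at B3LYP-D3(BJ)/def2-SVP and 46.2 kcal/mol at B3LYP-D3(BJ)/def2-TZVP: it moves by -1.2 kcal/mol. The 138 steps of its class computed alike show -1.3 kcal/mol in the median for that change, eight of ten between -1.6 kcal/mol and -0.9 kcal/mol: this step lies inside that span. What to allow for on a next step of this class computed alike: 0.4 kcal/mol around the barrier at B3LYP-D3(BJ)/def2-SVP with the class's median added, as in eight of ten or more of these steps. For this step the sum is 46.1 kcal/mol and the barrier at B3LYP-D3(BJ)/def2-TZVP 46.2 kcal/mol: 0.1 kcal/mol apart, within the allowance; with nothing added the two barriers lie 1.2 kcal/mol apart; this step is itself among the 138 steps counted.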